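`CCO[C:7]1=[CH:6][C@@H:3]2O[C@H:4]1[CH:9]=[CH:2]2>>CCO[C:7]#[CH:6].o1[cH:3][cH:2][cH:9][cH:4]1`

`Fc1cc(F)cc([C:7]2=[CH:6][C@@H:3]3O[C@H:4]2[CH:9]=[CH:2]3)c1>>Fc1cc(F)cc([C:7]#[CH:6])c1.o1[cH:3][cH:2][cH:9][cH:4]1`

As drawn, from left to right, either reaction is a retro-Diels-Alder loss of an alkyne from a 7-oxanorbornadiene to a furan.

The single change between the two structures is the group on C7: the ethoxy member carries an ethoxy group, bound through its oxygen atom, and the 3,5-difluorophenyl member carries a 3,5-difluorophenyl group, bound through a ring carbon. The rest of the two reactants is identical. Each reactant is a bicycle in which one oxygen atom bridges a six-membered carbocycle. The bridgehead carbons are C3 and C4, both bonded to that oxygen. Two carbon bridges run between them: C6 and C7, joined by a double bond, with C6 on C3 and C7 on C4; and C2 and C9, also joined by a double bond, with C2 on C3 and C9 on C4. In both members two bonds break, C3-C6 and C4-C7, and no bond forms between atoms that were apart. The varied group sits directly on C7, an atom that loses one of these two bonds, and it stays on C7 in the product. C7-C6 rises to a triple bond, and this unit leaves as an alkyne with the varied group on C7 and a hydrogen on C6. In the remaining ring, C3-C2 and C9-C4 gain double-bond character, C2-C9 drops to a single bond, and the oxygen stays bonded to C3 and C4. That ring is furan, the same product from both members; the second product is the ethoxy alkyne in the ethoxy member and the 3,5-difluorophenyl alkyne in the 3,5-difluorophenyl member.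

Gaps of 1.0 kcal/mol or less are left uncalled; either member's barrier starts from the reactant at its lowest located minimum; electronic energy and the gas phase apply to every barrier here; the energies at both levels rest on the geometries optimised at B3LYP-D3(BJ)/def2-SVP. The ethoxy member's barrier stands at 42.8 kcal/mol and the 3,5-difluorophenyl member's at 34.5 kcal/mol at B3LYP/def2-SVP; between the two lies a gap of 8.3 kcal/mol, the 3,5-difluorophenyl member being the lower. The barriers at B3LYP-D3(BJ)/def2-SVP are 42.5 kcal/mol for the ethoxy member and 35.0 kcal/mol for the 3,5-difluorophenyl member: the 3,5-difluorophenyl member has the lower barrier, by 7.5 kcal/mol. Going from B3LYP/def2-SVP to B3LYP-D3(BJ)/def2-SVP, the barrier of the ethoxy member moves by -0.3 kcal/mol, that of the 3,5-difluorophenyl member by +0.5 kcal/mol; the gap between the two, counted as the 3,5-difluorophenyl member's barrier less the ethoxy member's, changes from -8.3 kcal/mol to -7.5 kcal/mol, by 0.8 kcal/mol. Taking the counted pairs of the class together, 202 pairs of 157 reactions, the same change of level moves a barrier by 0.4 kcal/mol in the median and a pair's gap by 0.2 kcal/mol, sizes without sign; eight of ten gaps move by 0.4 kcal/mol or less; of the 92 pairs whose gap is called at B3LYP/def2-SVP, the order at B3LYP-D3(BJ)/def2-SVP is the same in 88, the reverse in none and too close to call in 4; this pair is one of those counted. Where a further pair of the class comes in, carry the gap over from B3LYP/def2-SVP to B3LYP-D3(BJ)/def2-SVP unchanged and allow 0.4 kcal/mol, which covers eight cases of ten; the barriers themselves move at least twice as far: 0.4 kcal/mol in the median against 0.2 kcal/mol; these numbers leave aside how near either level comes to the truth. Here the gap moves by 0.8 kcal/mol, which is beyond the allowance of 0.4 kcal/mol; the order of the two holds, with the 3,5-difluorophenyl member the lower at B3LYP/def2-SVP as at B3LYP-D3(BJ)/def2-SVP.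

How often such an estimate holds was counted on some computed cases of the class; for further cases it may hold less often.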